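Three bonds carry the change in `C/[C:1](=[C:6](\N)[CH3:4])[CH2:3]O>>C/[C:1]([C:6](N)=[CH2:4])=[CH:3]\O.[H][H]`: C3-H3 breaks, C4-H4 breaks, and H3-H4 forms, so that a molecule of hydrogen leaves. H3 sits on C3, the carbon that bears the hydroxyl group. H4 belongs to the methyl carbon C4, which hangs on C6, the carbon with the amino group. Between them lies the double bond from C1 to C6. As the two hydrogens go, C3-C1 rises to a double bond, C6-C1 drops to a single bond, and C4-C6 rises to a double bond. The starting material `[CH3:4]/[C:6](N)=[C:1](/C)[CH2:3]O` ends as `[CH2:4]=[C:6](N)/[C:1](C)=[CH:3]/O` plus `[H][H]`. At the saddle point the reacting atoms form a ring of six: C3, C1, C6, C4, H4 and H3.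

The saddle point and the minima on both sides of it were optimised at B3LYP-D3(BJ)/def2-SVP; every other level is a single point on those structures. How high is the climb for pushing out hydrogen this way? And how much does the number move when the level changes?

A word on conventions: unless something else is named, an energy here is an electronic energy at B3LYP-D3(BJ)/def2-SVP in the gas phase, and a barrier is counted from the minimum at the reactant end of the path. For the step as optimised, the calculation gives a barrier of 55.3 kcal/mol in electronic energy above the minimum at the reactant end of the path at B3LYP-D3(BJ)/def2-SVP in the gas phase. Across the path it gives a reaction energy of 27.9 kcal/mol in electronic energy between the minima at the two ends of the path at B3LYP-D3(BJ)/def2-SVP in the gas phase.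

What does the same functional say once its dispersion term is taken out? The calculation then gives a barrier of 57.7 kcal/mol in electronic energy above the minimum at the reactant end of the path at B3LYP/def2-SVP//B3LYP-D3(BJ)/def2-SVP in the gas phase. On that term itself, at B3LYP-D3(BJ)/def2-SVP, in electronic energy, the D3(BJ) dispersion term lowers the barrier, counted from the minimum at the reactant end of the path, by 2.4 kcal/mol. The energy of reaction comes out as a reaction energy of 27.8 kcal/mol in electronic energy between the minima at the two ends of the path at B3LYP/def2-SVP//B3LYP-D3(BJ)/def2-SVP in the gas phase.

Next comes another functional with another basis set. Here the calculation gives a barrier of 63.9 kcal/mol in electronic energy above the minimum at the reactant end of the path at M06-2X/def2-TZVP//B3LYP-D3(BJ)/def2-SVP in the gas phase. According to the calculation, going from B3LYP-D3(BJ)/def2-SVP to M06-2X/def2-TZVP//B3LYP-D3(BJ)/def2-SVP, in electronic energy in the gas phase, raises the barrier, counted from the minimum at the reactant end of the path, by 8.5 kcal/mol. For the whole step it finds a reaction energy of 29.1 kcal/mol in electronic energy between the minima at the two ends of the path at M06-2X/def2-TZVP//B3LYP-D3(BJ)/def2-SVP in the gas phase.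

The remaining functional uses that same basis set. It yields a barrier of 63.9 kcal/mol in electronic energy above the minimum at the reactant end of the path at ωB97M-V/def2-TZVP//B3LYP-D3(BJ)/def2-SVP in the gas phase and a reaction energy of 29.9 kcal/mol in electronic energy between the minima at the two ends of the path at ωB97M-V/def2-TZVP//B3LYP-D3(BJ)/def2-SVP in the gas phase. By the calculation, going from B3LYP-D3(BJ)/def2-SVP to ωB97M-V/def2-TZVP//B3LYP-D3(BJ)/def2-SVP, in electronic energy in the gas phase, raises the barrier, counted from the minimum at the reactant end of the path, by 8.6 kcal/mol.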